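Reactant and product stand in `[H]/N=C\[C:9](=C)[C:3](=[CH2:1])[NH2:5]>>[H]/N=C\[C:9](=C)[CH2:1][C-:3]=[NH2+:5]`: on C3 of the reactant sit the amino nitrogen N5 and the methylene carbon C1, and next to C3 stands C9, which bears a methylene group of its own and an imine group. In this step, as in every member of its class, a carbon-carbon bond forms, a carbon-carbon bond breaks, a carbon-nitrogen single bond becomes a double bond and a carbon-carbon double bond becomes a single bond; the members are steps that start from one molecule, all from a public data set and recomputed here. Membership goes by the changing bonds and by which of them share an atom, not by what else the molecule bears; the largest member has 10 non-hydrogen atoms.

What kind of molecule enters? The reactant is an open chain, uncharged as drawn, with two carbon-carbon double bonds and one carbon-nitrogen double bond. Neither C3 nor C9 carries a hydrogen atom. C1 is the double-bonded partner of C3, and it has no bond to C9.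

Which atoms carry the four changes? C9-C1 forms and C3-C9 breaks, and C9 exchanges C3 for C1 as its bonding partner. Its methylene group and its imine group stay attached to it. At C3, the bond C3-C1 drops to a single bond. The bond C3-N5 rises to a double bond.

What ring appears? At the saddle point, C1, C3 and C9 form a ring of three atoms, and N5 lies outside it.

What is new in the product? C1 is now a methylene link between C9 and C3. C3 has two neighbours, C1 and N5, and is drawn with a formal negative charge. N5 keeps two hydrogen atoms and is drawn with a formal positive charge.

Measured from the minimum at the reactant end of the path, the two barriers share one level, B3LYP-D3(BJ)/def2-SVP, which also gave geometries and harmonic frequencies; the gas counts as ideal, 1 atm, 298.15 K; in this class one molecule passes through the saddle point. Three terms lead from the electronic barrier to the free energy of activation: zero-point energy, thermal enthalpy, and minus the temperature times the entropy, each as a change. This step's barrier goes from 64.9 kcal/mol in electronic energy to 62.4 kcal/mol in free energy: by -2.5 kcal/mol. -1.6 kcal/mol is the median correction over 110 of the class's steps, and -2.5 kcal/mol to -0.8 kcal/mol holds four in five of them; the step told here lies at the lower end of that range. With only the electronic barrier of a further step in hand: take off 1.6 kcal/mol, keep 0.9 kcal/mol as margin; at least four of five counted steps lay inside. For this step the median correction gives 63.3 kcal/mol, the computed barrier 62.4 kcal/mol: a gap of 0.9 kcal/mol, inside the margin.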